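At the reactant end of the path, before any bond has started to change, there is one molecule, the beta-lactone `C[C@:5]1(c2ccccn2)[CH2:4][C:6](=O)[O:9]1`. The step as drawn is `C[C@:5]1(c2ccccn2)[CH2:4][C:6](=O)[O:9]1>>C[C:5](c1ccccn1)=[CH2:4].O=[C:6]=[O:9]`. The step drawn here, read from left to right, is a loss of carbon dioxide from a beta-lactone ([2+2] cycloreversion to an alkene).

Read the reactant around its four-membered ring. The ring atoms run C5, C4, C6, O9, and O9 closes back onto C5. C4 is a methylene carbon, and its only substituents are its two hydrogens. C6 is the carbonyl carbon of the lactone: it holds an oxygen outside the ring by a double bond, and it is singly bonded to C4 and to the ring oxygen O9. O9 carries nothing beyond its two ring bonds. All the substitution of the ring sits on C5, which bears no hydrogen. Its four bonds go to O9, to C4, to a methyl group and to a pyridine ring. That pyridine ring is joined through the carbon next to its nitrogen, so the nitrogen stands two bonds from C5. As drawn, C5 is a stereocentre.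

Two bonds of the ring have to go. C4-C6 breaks, which parts the methylene carbon from the carbonyl carbon. C5-O9 breaks, which parts the substituted carbon from the ring oxygen. The two ring bonds that remain lie opposite each other, and no bond forms between atoms that were unconnected in the reactant. C4-C5 rises to a double bond, and O9-C6 rises to a double bond. One molecule thus becomes two, and the ring is divided between them. C4 and C5 end up in the alkene `[CH2:4]=[C:5](C)c1ccccn1`, where C4 is the methylene end of the double bond and C5 keeps the methyl group and the pyridine ring. In this product C5 is a doubly bonded carbon and no stereocentre. C6 and O9 end up in carbon dioxide `O=[C:6]=[O:9]`, where the carbonyl oxygen stays on C6, so that C6 carries two double bonds to oxygen. The methyl group and the pyridine ring keep all their own bonds through the step.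

Energies are electronic, at B3LYP-D3(BJ)/def2-SVP in the gas phase, counted from the minimum at the reactant end of the path; how far a bond has come means the share made of its change in Wiberg bond order between the path's two ends. The step has a barrier of 32.5 kcal/mol and a reaction energy of -12.9 kcal/mol. At the saddle point C4-C6 measures 1.71 Å (bond order 0.65) and C5-O9 measures 2.26 Å (bond order 0.14). There the two breaking bonds have come 58% of their way on the mean; in its class, 142 steps computed alike, the median is 59% and eight of ten lie between 57% and 60%: this step lies at the lower edge of that span, within a point of its end. These steps split at their median reaction energy, -14.7 kcal/mol: the more downhill half has its saddle points at a median of 59%, the other half at 59%: within a point of each other: in this class the two halves do not part; this step is of the less downhill half. Its class beside two others computed alike, in the order of their median reaction energies; each gives that median and the median of how far the bonds have come at the saddle points: 45 steps of the kind an addition of a singlet carbene to an alkyne (a cyclopropene forms): -66.8 kcal/mol, 26%; this step's own class, 142 steps: -14.7 kcal/mol, 59%; 409 steps of the kind a retro-hetero-Diels-Alder loss of carbon dioxide from a 3,6-dihydro-2-pyranone to a diene: -0.4 kcal/mol, 53%. Over the steps of this step's class the bond in C4-C6's place is the further along at the saddle point in 0 of every 100, the one in C5-O9's place in 98; in 2 the two are level or no call can be made; in this step C5-O9 is the further along. On a next step of this step's class allow for 2 points to either side of the class's median: eight of ten or more of its steps lie within that.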